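In `C[C:5]#[N+:7][N-:2][C:3](c1c(F)c(F)c(F)c(F)c1F)=[C:4](C)[CH3:9]>>C/[CH:5]=[N:7]/[N:2]=[C:3](/c1c(F)c(F)c(F)c(F)c1F)[C:4](C)=[CH2:9]`, where does H9 stand at the transition state: closer to the carbon it leaves, closer to the carbon it joins, or midway between them?

The step drawn here, read from left to right, is a [1,6] shift of hydrogen from a methyl group, cis to the dipole on the far carbon of the vinyl group, to the nitrile carbon of an N-vinyl nitrile imine, giving an azine. This shift is one of two rival steps of this nitrile imine, and this calculation does not show it to beat the other, ring closure to a 4H-pyrazole.

Any number has to wait until the drawing has been read. One bond forms, H9-C5, and one breaks, H9-C9. C9 is a methyl carbon on C4, and C4 carries a second methyl group. C3 holds the pentafluorophenyl ring and N2. C5 carries the remaining methyl group and is triple-bonded to N7 as drawn. The chain between them has to reorganise as well: C9-C4 rises to a double bond, C4-C3 drops to a single bond, C3-N2 rises to a double bond, and N7-C5 goes from triple to double.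

What has to be known, then? To begin with, the distances that H9 spans. At the ends of the path the calculation has an H9-C9 distance of 1.11 Å at the reactant end of the path and an H9-C5 distance of 1.10 Å at the product end of the path. What lies between these? The optimised saddle point has 1.38 Å for H9-C5 and 1.34 Å for H9-C9 at the transition state, with a single imaginary frequency of 1280i cm-1.

Distances alone do not say how far each bond has come. To judge that, bond orders are needed, and bond orders are Wiberg bond orders in the IAO basis and charges are IAO charges, at B3LYP-D3(BJ)/def2-SVP. H9-C5 has covered 46% of the way to its product bond order at the transition state, and H9-C9 has covered 48% of the way to its product bond order. H9-C9 and H9-C5 are about equally far along at the transition state, and the saddle point is central.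

Does anything stop on the way, as an intermediate? Along this route, the path has a single stage. Does H9 change its charge as it crosses? The calculation has H9 with a charge of 0.13 e at the reactant end of the path and H9 with a charge of 0.13 e at the transition state.

That leaves the cost, and here the level is ωB97M-V/def2-TZVP//B3LYP-D3(BJ)/def2-SVP in the gas phase, energies are told in electronic energy and a barrier is measured from the reactant at its lowest located minimum, save where something else is named. The climb comes out as a 26.5 kcal/mol barrier at ωB97M-V/def2-TZVP//B3LYP-D3(BJ)/def2-SVP in the gas phase, in electronic energy, above the reactant at its lowest located minimum. And where does the step end, once the former H9 sits on C5? The path closes with a reaction energy of -23.1 kcal/mol at ωB97M-V/def2-TZVP//B3LYP-D3(BJ)/def2-SVP in the gas phase, in electronic energy, between the reactant and the product, each at its lowest located minimum.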